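At the reactant end of the path, before any bond has started to change, there is one molecule, `O=C[C@H:3]1[CH2:6][C:2](=O)[O:9]1`. The reaction as drawn is `O=C[C@H:3]1[CH2:6][C:2](=O)[O:9]1>>O=C[CH:3]=[CH2:6].O=[C:2]=[O:9]`. The step drawn here, read from left to right, is a loss of carbon dioxide from a beta-lactone ([2+2] cycloreversion to an alkene).

The ring of this molecule holds four atoms: C3, C6, C2 and O9, in that order around it, with O9 bonded back to C3. C2 is a carbonyl carbon: it bears a doubly bonded oxygen outside the ring and is joined to O9 inside it, so C2 and O9 belong to the ester group of the ring. C3 is the stereocentre of the drawn molecule. It carries one hydrogen and a formyl group, and it is bonded to O9 and to C6. C6 is a methylene group with two hydrogens and no other substituent, bonded to C3 and to C2. The formyl group is the one substituent on the ring, and it stands on C3, next to the ring oxygen O9.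

Two bonds break, and they share no atom: C6-C2 and C3-O9 stand on opposite sides of the ring. The two remaining ring bonds stay in place and change their order. C6-C3 rises to a double bond. O9-C2 rises to a double bond. Between atoms that were unbonded, no bond forms, and every atom of the reactant is found again in one of the two products.

The carbons C3 and C6 end up as the alkene of the aldehyde `[CH2:6]=[CH:3]C=O`, in which the formyl group still stands on C3 and C6 is a methylene end. C3 keeps its hydrogen and is no stereocentre there. C2, O9 and the oxygen from outside the ring leave as `O=[C:2]=[O:9]`, in which C2 bears two double bonds. The formyl carbon and its oxygen carry no labels, and their bonds are the same on both sides of the arrow.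

At the saddle point between these ends, the formyl C=O lies s-cis to the forming C6-C3 double bond. How far have C6-C2 and C3-O9 come at that point, and where does this step stand among the steps of its class?

Counted from the minimum at the reactant end of the path, the energies are electronic, at B3LYP-D3(BJ)/def2-SVP in the gas phase; how far a bond has come is measured by the share made of its change in Wiberg bond order from end to end of the path. 38.5 kcal/mol is the barrier, -19.5 kcal/mol the reaction energy. The saddle point in numbers: C6-C2 1.81 Å (bond order 0.53) and C3-O9 2.11 Å (bond order 0.22). On the mean the two breaking bonds have come 60% of their way at the saddle point; the 142 steps of its class computed alike show a median of 59%, eight of ten between 57% and 60%: this step lies at the upper edge of that span, within a point of its end. Halved at the median of their reaction energies, -14.7 kcal/mol, these steps show a median of 59% at the saddle points of the more downhill half and of 59% in the other half: within a point of each other: in this class the two halves do not part; this step is of the more downhill half. Three classes computed alike, in the order of their median reaction energies, each with that median and with the median of how far the bonds have come at its saddle points: a 1,3-dipolar cycloaddition of a nitrile imine to an alkyne, 149 steps: -107.9 kcal/mol, 15%; this step's class, 142 steps: -14.7 kcal/mol, 59%; a 1,5-electrocyclisation of a vinyldiazo compound to a 3H-pyrazole, 58 steps: -2.4 kcal/mol, 41%. Over the steps of this step's class the bond in C6-C2's place is the further along at the saddle point in 0 of every 100, the one in C3-O9's place in 98; in 2 the two are level or no call can be made; in this step C3-O9 is the further along. In this step's class the bonds have come within 2 points of the class's median in eight of ten or more of the steps: so much to allow for on a next step of the class. At the more reliable ωB97M-V/def2-TZVP the median reaction energy for the 1,5-electrocyclisation of a vinyldiazo compound to a 3H-pyrazole would be about -9 kcal/mol in place of -2.4 kcal/mol.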